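`C[C:4]1=[C:8](N)[C:9](=O)[CH2:6]C1`

Question: what does replacing the methyl group on C4 by an amino group do to the barrier of this ring contraction, and what differs at the two transition states?

Both reactants are five-membered rings, `C[C:4]1=[C:8](N)[C:9](=O)[CH2:6]C1` and `N[C:4]1=[C:8](N)[C:9](=O)[CH2:6]C1`. In each, C8 bears an amino group and is joined to the carbonyl carbon C9 on one side and to C4 on the other. The methylene carbon C6 is attached to C9. As drawn in `C[C:4]1=[C:8](N)[C:9](=O)[CH2:6]C1>>C[C:4]1([C:8](N)=[C:9]=O)C[CH2:6]1`, C6-C9 breaks and C6-C4 forms, which closes a three-membered ring and leaves C9 as a ketene carbon. The reacting atoms form a ring of four atoms at the transition state. The varied group sits directly on C4, an atom that receives a new bond.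

The forecaster reasoned that C4 would be left short of electrons as the migrating carbon arrives. A methyl group was expected to give such a centre only weak support. The forecaster argued that an amino group could feed its lone pair directly into C4. It reasoned that the amino group would give up its conjugation with the carbonyl group on the way to the product, and that this should push its barrier up somewhat. The forecaster judged that the direct support would outweigh this cost, and it expected the amino member to have the barrier that lies below the other by a clear margin.

For what follows, energies are given in electronic energy at ωB97M-V/def2-TZVP//B3LYP-D3(BJ)/def2-SVP in the gas phase, unless something else is named, and a barrier is counted from the minimum at the reactant end of the path. On the order of the two members, the blind forecast that the amino member would have the lower barrier holds: the barrier in electronic energy above the minimum at the reactant end of the path at ωB97M-V/def2-TZVP//B3LYP-D3(BJ)/def2-SVP in the gas phase for the methyl member, 86.4 kcal/mol, is higher than that for the amino member, 79.8 kcal/mol. The barrier in electronic energy above the minimum at the reactant end of the path at ωB97M-V/def2-TZVP//B3LYP-D3(BJ)/def2-SVP in the gas phase of the amino member lies 6.6 kcal/mol below that of the methyl member. As to the size of the difference, the blind forecast of 5.0 kcal/mol for the gap by which the amino member would lie below the other, both barriers taken in electronic energy above the minimum at the reactant end of the path at ωB97M-V/def2-TZVP//B3LYP-D3(BJ)/def2-SVP in the gas phase, came out 1.6 kcal/mol too small, which counts as a hit.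

Now the transition states; the bond orders are of Wiberg's kind, in the IAO basis, at B3LYP-D3(BJ)/def2-SVP. The varied group stands on C4. The bond to ask about next is C6-C4, and here the two members are about the same in the mean share of their change in bond order that the two forming and breaking bonds have made and the share of its change in bond order that C6-C4 has made, all at the transition state. For the breaking bond, the share of its change in bond order that C6-C9 has made at the transition state of the methyl member, 65%, is smaller than that at the transition state of the amino member, 74%. On how evenly the bonds change, the synchronicity at the transition state of the amino member, 0.83, is smaller than that at the transition state of the methyl member, 0.89. At the end of the step, the reaction energy in electronic energy between the minima at the two ends of the path at ωB97M-V/def2-TZVP//B3LYP-D3(BJ)/def2-SVP in the gas phase for the methyl member, 46.0 kcal/mol, is lower than that for the amino member, 51.3 kcal/mol. At the level of the geometries the methyl member shows an 85.4 kcal/mol barrier in electronic energy above the minimum at the reactant end of the path at B3LYP-D3(BJ)/def2-SVP in the gas phase for the methyl member. The amino member shows a 78.8 kcal/mol barrier in electronic energy above the minimum at the reactant end of the path at B3LYP-D3(BJ)/def2-SVP in the gas phase for the amino member.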